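The bonds to be made and broken are named by the atom labels of `C[CH2:5][OH:9].CCOC(C)(C)[CH:1]=[O:7]>>C[CH:5]=[O:9].CCOC(C)(C)[CH2:1][OH:7]`. The step drawn here, read from left to right, is an uncatalysed transfer of two hydrogens from an alcohol to a carbonyl group. The left-hand side holds two molecules. The alcohol is ethanol, `C[CH2:5][OH:9]`: C5 bears a methyl group, O9 and two hydrogens, of which H5 is the one that moves, and O9 carries H9. The carbonyl partner is an aldehyde, `CCOC(C)(C)[CH:1]=[O:7]`: C1 is double-bonded to O7, bears one hydrogen, and is joined to a carbon that carries two methyl groups and an ethoxy group. H5 passes from C5 to C1: H5-C5 breaks and H5-C1 forms. H9 passes from O9 to O7: O9-H9 breaks and H9-O7 forms. C5-O9 rises to a double bond, and C1-O7 drops to a single bond. The products are acetaldehyde, `C[CH:5]=[O:9]`, and the alcohol `CCOC(C)(C)[CH2:1][OH:7]`, in which C1 bears the former H5 and O7 bears the former H9. One level serves throughout, B3LYP-D3(BJ)/def2-SVP, and the energies are electronic; the structures are the gas-phase ones throughout, and a solvent model is laid on them in single-point calculations; barriers are heights above the separated molecules. For this step the calculation gives a barrier of 16.7 kcal/mol in the gas phase and of 19.6 kcal/mol in a conductor-like polarizable continuum model of acetonitrile: the change of medium shifts the barrier by +2.9 kcal/mol. Taking the 249 counted steps of the class together, the same change of medium shifts the barrier by +2.4 kcal/mol in the median, and by +1.7 kcal/mol to +3.0 kcal/mol in eight of ten; this step is one of the counted; it lies within that span. With a further step of the class in view, the class's rule gives that step's barrier in the conductor-like model of acetonitrile as the one in the gas phase plus 2.4 kcal/mol, in most cases within 0.7 kcal/mol (so far does the span reach from its median); the margin speaks of the shift alone and leaves open whether the continuum model is right. Worked through for this step, 16.7 kcal/mol plus 2.4 kcal/mol equals 19.1 kcal/mol, and the calculation in the conductor-like model of acetonitrile has 19.6 kcal/mol, so that 0.5 kcal/mol lies between the two, inside the margin; had nothing been added, 2.9 kcal/mol would lie between the two.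

How often such an estimate holds was counted on some computed cases of the class; for further cases it may hold less often.

B3LYP-D3(BJ)/def2-SVP puts this step's gas-phase barrier too low: on the same geometries ωB97M-V/def2-TZVP gives 27.3 kcal/mol.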